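The bonds to be made and broken are named by the atom labels of the reaction `C[B:4](C)[C@H:3]1[CH:6]=[CH:5][CH:7]=[C:2]1c1cccc(F)c1>>C[B:4](C)[C@@:2]1(c2cccc(F)c2)[CH:3]=[CH:6][CH:5]=[CH:7]1`. The step drawn here, read from left to right, is a [1,5]-sigmatropic shift of a boryl group around a cyclopentadiene ring. The bond to be made is B4-C2, and the bond to be broken is B4-C3. The reactant is a cyclopentadiene: a ring of five carbon atoms with two drawn double bonds and one saturated ring position. Read in order, the ring runs through C3, C6, C5, C7 and C2 and closes back on C3. The saturated position is C3, a stereocentre as drawn, which carries one hydrogen and the boron atom B4. B4 bears two methyl groups, and these stay on it throughout the step; its third bond is the one that changes partner. C2 is the ring neighbour of C3. It carries the meta-fluorophenyl group and no hydrogen, and it is a doubly bonded ring carbon in the reactant. Each of C5, C6 and C7 carries one hydrogen. In the reactant the double bonds lie at C2-C7 and C5-C6, while C3-C6 and C7-C5 are drawn single. As the boron atom changes its ring carbon, C2-C7 drops to a single bond and C5-C6 drops to a single bond. C3-C6 rises to a double bond, and C7-C5 rises to a double bond. The product is again a neutral cyclopentadiene, in which C2 is the saturated ring position and bears the boron atom and the meta-fluorophenyl group, and C3 keeps its hydrogen as a doubly bonded ring carbon. Counted from the reactant at its lowest located minimum: electronic energies, gas phase, geometries from B3LYP-D3(BJ)/def2-SVP throughout. This step's barrier reads 10.6 kcal/mol at B3LYP/def2-SVP and 9.7 kcal/mol at B3LYP-D3(BJ)/def2-SVP, a move by -0.9 kcal/mol. The class's own record, 44 steps computed alike: a median move of +0.1 kcal/mol, eight of ten from -0.9 kcal/mol to +0.8 kcal/mol: this step lies at the lower edge of that span. A small median move, +0.1 kcal/mol: what counts on a next step of this class computed alike is the allowance, 1.0 kcal/mol around the barrier at B3LYP/def2-SVP with the median added: it held in eight of ten or more of these steps. This step's own sum, 10.7 kcal/mol, misses its barrier at B3LYP-D3(BJ)/def2-SVP by 1.0 kcal/mol: within the allowance; without the median added the miss is 0.9 kcal/mol; this step is one of the 44 steps counted.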